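Exam question: for the step `c1ccccc1OCC(N(c1c(C)ccc(S(=O)(=O)Nc2ccc(cc2)OC)[c:2]1)C[CH:9]=[CH2:1])=O>>c1cc(OCC(=O)N2C[CH:9][CH2:1][c:2]3c(ccc(c32)C)S(=O)(=O)Nc2ccc(OC)cc2)ccc1`, name the bonds that change, describe the transition state and give the barrier and the reaction energy.

How close do C1 and C2 stand at the saddle point, and what does that closure cost?

The change drawn is a closure of a six-membered ring by an aryl radical at an allyl group.

In the reactant, C2 is the ring carbon that carries the unpaired electron. It stands between the ring carbon bearing the nitrogen and the ring carbon bearing the sulfonyl group. That nitrogen also holds the phenoxyacetyl group and the allyl chain. In the chain, C9 is the inner alkene carbon, joined to the methylene on nitrogen, and C1 is the terminal methylene. One new bond forms, C1-C2, and it closes a ring through the nitrogen. C1-C9 becomes a single bond. In the product the unpaired electron sits on C9, which is bonded to C1 and to the methylene on nitrogen.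

What, then, do these two bonds measure? The allyl group has C1-C9 at 1.32 Å at the reactant end. How far apart are the two carbons at the saddle point? The computed structure has C1-C2 of length 2.39 Å at the transition state, beside C1-C9 measuring 1.34 Å in the transition structure. The new ring has C1-C2 at 1.52 Å at the product end of the path, beside a C1-C9 length of 1.49 Å in the path's last minimum.

Now the energies. For these, gas-phase free energy (low modes treated after Grimme, 298 K, 1 atm) is meant, measured from the minimum at the start of the path. The neural network potential OrbMol v2 supplied both energies and geometries.

How high is the climb? The calculation returns a 3.3 kcal/mol barrier. And where does the step finish? Closing the ring comes with a reaction energy that comes to -36.1 kcal/mol from one end of the path to the other. The path began from one starting conformer. The potential imitates ωB97M-V in def2-TZVPD.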